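`N#Cc1ccc([N:7]=[N+:5]=[N-:8])cc1.C[C:2]([N+](=O)[O-])=[CH2:1]>>C[C@@:2]1([N+](=O)[O-])[N:8]=[N:5][N:7](c2ccc(C#N)cc2)[CH2:1]1`

`C[N:7]=[N+:5]=[N-:8].C[C:2]([N+](=O)[O-])=[CH2:1]>>C[N:7]1[N:5]=[N:8][C@:2](C)([N+](=O)[O-])[CH2:1]1`

As drawn, from left to right, either reaction is a 1,3-dipolar cycloaddition of an azide to an alkene.

In the 4-cyanophenyl member and the methyl member alike, the alkene is one and the same molecule: C1 is a methylene end, double-bonded to C2, and C2 carries a methyl group and a nitro group. The azide chain is also common to both, with N7 bonded to N5 and N5 bonded to the terminal N8, a formal positive charge on N5 and a formal negative charge on N8. The bond changes are the same in both reactions. N7-C1 and N8-C2 form, and the drawing shows no bond breaking outright. C1-C2 drops to a single bond, and N7-N5 drops to a single bond. The one group that is changed is the substituent on N7, an atom that gains a bond in the reaction. In the methyl member N7 carries a methyl group. In the 4-cyanophenyl member N7 carries a benzene ring through one ring carbon, with a cyano group on the ring carbon opposite, further off from the reacting atoms. Each product has a five-membered ring of N7, N5, N8, C2 and C1, with a double bond between N5 and N8. In that ring C2 bears the methyl and nitro groups, C1 is a methylene carbon, and the substituent stays on N7.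

Both levels use one set of geometries, optimised at B3LYP-D3(BJ)/def2-SVP; a barrier means, for both members, the height above the separated molecules; a gap is called only where it is larger than 1.0 kcal/mol; electronic energy and the gas phase apply to every barrier here. At B3LYP-D3(BJ)/def2-SVP the barrier is 12.4 kcal/mol for the 4-cyanophenyl member and 10.1 kcal/mol for the methyl member: the methyl member has the lower barrier, by 2.3 kcal/mol. The barriers at ωB97M-V/def2-TZVP are 17.9 kcal/mol for the 4-cyanophenyl member and 15.2 kcal/mol for the methyl member, a gap of 2.7 kcal/mol with the methyl member as the lower. From B3LYP-D3(BJ)/def2-SVP to ωB97M-V/def2-TZVP the 4-cyanophenyl member's barrier moves by +5.5 kcal/mol and the methyl member's by +5.1 kcal/mol; the methyl member's barrier less the 4-cyanophenyl member's makes a gap of -2.3 kcal/mol before the change and of -2.7 kcal/mol after, a move of 0.4 kcal/mol. With 490 pairs of 505 reactions of this class counted, a single barrier moves by a median of 6.2 kcal/mol, the gap of a pair by a median of 0.4 kcal/mol, signs left aside; eight of ten gaps stay within 0.8 kcal/mol; among the 278 pairs with a called gap at B3LYP-D3(BJ)/def2-SVP the order is the same at ωB97M-V/def2-TZVP for 240, the other way round for none and too close to call for 38; this pair is among those counted. As for a further pair of this class, take the gap at B3LYP-D3(BJ)/def2-SVP as the estimate of the gap at ωB97M-V/def2-TZVP, usually to within 0.8 kcal/mol; a barrier by itself moves by 6.2 kcal/mol in the median, at least twice as far as a gap (0.4 kcal/mol); these numbers leave aside how near either level comes to the truth. For this pair the gap's move is 0.4 kcal/mol: within the 0.8 kcal/mol that covers eight cases of ten; the pair's order holds: the methyl member has the lower barrier at B3LYP-D3(BJ)/def2-SVP and at ωB97M-V/def2-TZVP.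

How often such an estimate holds was counted on some computed cases of the class; for further cases it may hold less often.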